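Bonds to make and break, read off the drawn reaction: `C/[N+:5]([CH2-:6])=[CH:4]\C#N.CC(=O)O[CH:8]=[CH2:7]>>CC(=O)O[C@@H:8]1[C@@H:4](C#N)[N:5](C)[CH2:6][CH2:7]1`. As drawn, from left to right, this step is a 1,3-dipolar cycloaddition of an azomethine ylide to an alkene. Two bonds form, C4-C8 and C6-C7, and none breaks outright. C8-C7 and C4-N5 each drop to a single bond.

One molecule is the ylide, `[CH2-:6]/[N+:5](C)=[CH:4]/C#N`, whose reacting stretch runs C4, N5, C6. C4 is a carbon with one hydrogen and a cyano group, joined to N5 by a double bond. N5 carries the positive formal charge and a methyl group. C6 is a methylene end, joined to N5 by a single bond, and it carries the negative formal charge. The cyano group and the methyl group take no part in the bonds that change; both stay on their atoms.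

The other molecule is vinyl acetate, `[CH2:7]=[CH:8]OC(C)=O`, with two reacting carbons. C7 is the terminal methylene, with two hydrogens. C8 carries one hydrogen and the acetate group, attached through its single-bonded oxygen, and it is double-bonded to C7. The carbonyl of the acetate stays as drawn.

The pairing is fixed by the labels: C4, the carbon with the cyano group, bonds to C8, the carbon with the acetate group, and C6, the methylene end of the ylide, bonds to C7, the methylene end of the alkene.

New in the product, `CC(=O)O[C@H:8]1[CH2:7][CH2:6][N:5](C)[C@@H:4]1C#N`, is a five-membered ring of N5, C4, C8, C7 and C6. N5 is now a neutral ring nitrogen that keeps its methyl group. C4 bears the cyano group and C8 the acetate group, each with one hydrogen and each drawn as a stereocentre; C6 and C7 are ring methylenes.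

Geometries from B3LYP-D3(BJ)/def2-SVP; on them electronic energies in the gas phase, barriers from the complex of the two partners. This step's numbers are for its exo transition state. From the separated molecules this step's barrier at B3LYP-D3(BJ)/def2-SVP reads -1.3 kcal/mol: the minus sign means that the saddle point lies below them; they first bind to a complex 5.4 kcal/mol below them, and from that complex the barriers here are counted. Keep basis-set superposition in mind: with a double-zeta basis, partners that sit close use each other's basis functions, so the complex and the saddle point both come out a few kcal/mol too low relative to the separated molecules. Between B3LYP-D3(BJ)/def2-SVP and ωB97M-V/def2-TZVP this step's barrier moves by +2.0 kcal/mol: from 4.1 kcal/mol to 6.1 kcal/mol. Over 308 steps of the class, computed alike, that change has a median of +1.5 kcal/mol; its middle eight tenths run from +0.4 kcal/mol to +2.5 kcal/mol: this step lies inside that span. The barrier at B3LYP-D3(BJ)/def2-SVP with the class's median added came within 1.1 kcal/mol of the barrier at ωB97M-V/def2-TZVP in eight of ten or more of these steps: allow for as much on a next step of the class. On this step itself 4.1 kcal/mol with the median added gives 5.6 kcal/mol, 0.5 kcal/mol from the 6.1 kcal/mol at ωB97M-V/def2-TZVP: within that allowance; taken as it is, the barrier at B3LYP-D3(BJ)/def2-SVP misses that at ωB97M-V/def2-TZVP by 2.0 kcal/mol; this step is itself among the 308 steps counted.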